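In `C[C:7](/[CH:8]=[CH:5]/c1cccc(C(F)(F)F)c1)=[N+:2]=[N-:4]>>C[C:7]1=[CH:8][C@@H:5](c2cccc(C(F)(F)F)c2)[N:4]=[N:2]1` the bond that has to be made is C5-N4, between the terminal nitrogen N4 and the vinyl end carbon C5. No bond is marked as breaking outright. C5-C8 and C7-N2 drop to single bonds, and C8-C7 rises to a double bond. The product is a five-membered ring. The step drawn here, read from left to right, is a 1,5-electrocyclisation of a vinyldiazo compound to a 3H-pyrazole.

C5 carries an aryl ring with a trifluoromethyl group, C7 carries a methyl group, and C8 carries a hydrogen. In the product, C5 is a saturated ring carbon that still bears the aryl group. How far has C5-N4 closed when the energy peaks? Do the bonds along the carbon chain and between the two nitrogens show a change at that point? Does charge shift on the two atoms being joined? How high is the climb, and where does the step end?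

The optimised saddle point has a C5-N4 distance of 2.26 Å at the transition state, set against a C5-N4 distance of 1.49 Å at the product end of the path. Bond orders are Wiberg bond orders in the IAO basis and charges are IAO charges, at B3LYP-D3(BJ)/def2-SVP. In bond order, the same contact stands at a C5-N4 bond order of 0.38 at the transition state, and C5-N4 has made 34% of its change in bond order. The neighbouring bonds of the ring in the making carry a C8-C7 bond order of 1.49, a C5-C8 bond order of 1.34 and an N2-N4 bond order of 2.14. Where between reactant and product does this structure lie? The transition state is early, and the path has a single stage.

On the charge question, the calculation places C5 with a charge of -0.17 e at the reactant end of the path and C5 with a charge of -0.18 e at the transition state. At the other end of the new bond stand N4 with a charge of -0.12 e at the reactant end of the path and N4 with a charge of -0.09 e at the transition state.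

Now the climb. Energies are given in electronic energy at PBE0-D3(BJ)/def2-TZVP//B3LYP-D3(BJ)/def2-SVP in the gas phase and a barrier is counted from the minimum at the reactant end of the path, unless something else is named. The saddle point then lies at a barrier of 21.6 kcal/mol at PBE0-D3(BJ)/def2-TZVP//B3LYP-D3(BJ)/def2-SVP in the gas phase, in electronic energy, above the minimum at the reactant end of the path. Does a continuum medium move that figure? Going from the gas phase to the SMD (solvation model based on density) continuum model of acetonitrile at B3LYP-D3(BJ)/def2-SVP, in electronic energy, moves the barrier, counted from the minimum at the reactant end of the path, by 0.5 kcal/mol: the two values count as about the same. The path closes with a -8.2 kcal/mol reaction energy at PBE0-D3(BJ)/def2-TZVP//B3LYP-D3(BJ)/def2-SVP in the gas phase, in electronic energy, between the minima at the two ends of the path.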